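Question: for the reaction `COCc1cccc[n:9]1.[CH2:8]1[O:4][O:2]1>>COCc1cccc[n+:9]1[O-:4].[CH2:8]=[O:2]`, which bonds change, in what sequence, and how high is the barrier?

The ring nitrogen N9 carries no substituent, and one of the two ring carbons beside it bears the methoxymethyl group. O4 sits in a three-membered ring with O2 and the methylene carbon C8, so it is bonded to both of them. As drawn, from left to right, this step is an oxidation of a pyridine at nitrogen to its N-oxide by a dioxirane. Three bonds form or break as drawn: N9-O4 forms, while O4-O2 and O4-C8 break. The oxygen O4 thus passes from the ring to N9, which ends with a positive formal charge and O4 with a negative one. O2 stays on C8, and O2-C8 rises to a double bond in the formaldehyde that remains.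

From these structures the forecaster reasoned that the lone pair on N9 would attack O4. The forecaster thought O4-O2 the weakest bond of the ring. It expected that bond to lengthen before N9-O4 had changed, since its stretching would polarise O4 toward N9. The forecaster expected O4-C8 to break beyond the transition state as the fragment relaxed to the carbonyl. It expected a transition state central on the path. It reasoned that the lagging O4-C8 cleavage would make the path run in two stages. The forecaster judged the barrier from the weak oxygen-oxygen bond and a fair nucleophile.

Now the calculation, followed from the reactant end of the path. Unless the sentence names something else, read every energy as electronic energy at B3LYP-D3(BJ)/def2-SVP in the gas phase and every barrier as measured from the complex of the two partners. Charges are IAO charges and bond orders are Wiberg bond orders in the IAO basis. The three bonds to watch are N9-O4, O4-O2 and O4-C8. 1% into the stretch of the path in which the bonds change, the electronic energy at B3LYP-D3(BJ)/def2-SVP in the gas phase stands at 6.8 kcal/mol above the complex of the two partners; N9-O4 is 2.25 Å long (bond order 0.09), O4-O2 is 1.56 Å long (0.88), O4-C8 is 1.37 Å long (0.96).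

Where does the transition state lie? The transition state is reached at 44% of the stretch of the path in which the bonds change. The blind forecast that the transition state would be central does not hold: early or late is judged here by the bond orders: on average the three forming and breaking bonds have come 36% of their way at the transition state (early under 40%, late over 60%), which makes it early; the place on the way, in per cent of the stretch, is a second measure.

How high is the barrier? The calculation gives a 23.6 kcal/mol barrier in electronic energy above the complex of the two partners at ωB97M-V/def2-TZVP//B3LYP-D3(BJ)/def2-SVP in the gas phase. Beside it stands a 14.6 kcal/mol barrier in electronic energy above the complex of the two partners at B3LYP-D3(BJ)/def2-SVP in the gas phase. The blind forecast of 15.0 kcal/mol for the barrier in electronic energy above the complex of the two partners at B3LYP-D3(BJ)/def2-SVP in the gas phase turned out 0.4 kcal/mol too high, which counts as a hit.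

In what sequence do the bonds change? Along the path O4-O2 changes before O4-C8. O4-O2 has made half of its change by 40% of the stretch of the path in which the bonds change, and O4-C8 has made half of its change by 69% of that stretch. For the new bond, N9-O4 has made half of its change by 51% of that stretch. As for the pair O4-O2 and N9-O4, the blind forecast that O4-O2 would change before N9-O4 along the path has the numbers leaning in its favour: they put O4-O2 ahead, though not by enough on every measure for a firm call.

Does the path run in one stage or two? The forecast that the path would run in two stages does not hold: the path has a single stage.

Look again at N9-O4, O4-O2 and O4-C8 at the close of the stretch. 98% into the stretch of the path in which the bonds change, the electronic energy at B3LYP-D3(BJ)/def2-SVP in the gas phase stands at 25.0 kcal/mol below the complex of the two partners; N9-O4 is 1.28 Å long (bond order 1.21), O4-O2 is 2.49 Å long (0.06), O4-C8 is 2.01 Å long (0.18). The path goes on beyond the point at 98% of that stretch: the energy there is still 14.2 kcal/mol above the minimum at the product end of the path. The calculation finds a -39.2 kcal/mol reaction energy in electronic energy between the minima at the two ends of the path at B3LYP-D3(BJ)/def2-SVP in the gas phase.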